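Question: for the rearrangement `OC[C:5](=[CH2:1])[CH2:8][CH2:7][C:4](CO)=[CH2:3]>>OC[C:5]([CH2:1][CH2:3][C:4](CO)=[CH2:7])=[CH2:8]`, how high is the barrier at each level applied to the optimised structures, and by how much does each of these levels differ from the level of the geometry?

The bonds change within a ring of six atoms at the saddle point: C1, C5, C8, C7, C4 and C3. In the reactant `OC[C:5](=[CH2:1])[CH2:8][CH2:7][C:4](CO)=[CH2:3]` these six carbons make an open chain. C1 is a terminal methylene carbon with a double bond to C5. C5 carries a hydroxymethyl group and is joined by a single bond to C8. C8 and C7 are the two methylene carbons in the middle of the chain. C7 leads on to C4, which carries the second hydroxymethyl group and has a double bond to the terminal methylene carbon C3.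

To reach the product `OC[C:5]([CH2:1][CH2:3][C:4](CO)=[CH2:7])=[CH2:8]`, the two chain ends are joined: C1-C3 forms. The central link C8-C7 breaks. C5-C8 rises to a double bond and C7-C4 rises to a double bond, while C1-C5 drops to a single bond and C4-C3 drops to a single bond. One bond forms and one bond breaks in the same step. Stripped of its labels, the product is written `C=C(CO)CCC(=C)CO`, the same string as the reactant; only the roles of the carbon atoms have been exchanged. At the saddle point the ring of the six reacting atoms has the boat shape.

The saddle point and the minima on both sides were optimised at B3LYP-D3(BJ)/def2-SVP in the gas phase, and the other levels are single points on those structures. What does the climb to this boat cost at the geometry's own level? What do the other levels give for it? Which way, and by how much, does each differ from the geometry's own level?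

The convention comes before any energy: barriers are counted from the reactant at its lowest located minimum; unless something else is named they are given in electronic energy, in the gas phase, at B3LYP-D3(BJ)/def2-SVP. For the barriers, with the saddle point and the minima on both sides kept as optimised at B3LYP-D3(BJ)/def2-SVP, the barrier in electronic energy above the reactant at its lowest located minimum in the gas phase comes to 40.8 kcal/mol at B3LYP-D3(BJ)/def2-SVP, 46.5 kcal/mol at ωB97M-V/def2-TZVP, 48.0 kcal/mol at ωB97X-D/def2-SVP and 46.8 kcal/mol at ωB97X-D/def2-TZVP.

The reaction energies deserve a look of their own, since both sides are written alike. The geometry's own level yields a reaction energy of 0.7 kcal/mol in electronic energy between the separate, relaxed molecules of the two sides at B3LYP-D3(BJ)/def2-SVP in the gas phase. Next stands a reaction energy of -0.2 kcal/mol in electronic energy between the separate, relaxed molecules of the two sides at ωB97M-V/def2-TZVP//B3LYP-D3(BJ)/def2-SVP in the gas phase. Then comes a reaction energy of 0.4 kcal/mol in electronic energy between the separate, relaxed molecules of the two sides at ωB97X-D/def2-SVP//B3LYP-D3(BJ)/def2-SVP in the gas phase. The remaining level returns a reaction energy of 0.3 kcal/mol in electronic energy between the separate, relaxed molecules of the two sides at ωB97X-D/def2-TZVP//B3LYP-D3(BJ)/def2-SVP in the gas phase.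

Now the shifts of the barrier, in the same order of levels. In electronic energy in the gas phase, the change from B3LYP-D3(BJ)/def2-SVP to ωB97M-V/def2-TZVP//B3LYP-D3(BJ)/def2-SVP raises the barrier, counted from the reactant at its lowest located minimum, by 5.7 kcal/mol. In electronic energy in the gas phase, the change from B3LYP-D3(BJ)/def2-SVP to ωB97X-D/def2-SVP//B3LYP-D3(BJ)/def2-SVP raises the barrier, counted from the reactant at its lowest located minimum, by 7.2 kcal/mol. In electronic energy in the gas phase, the change from B3LYP-D3(BJ)/def2-SVP to ωB97X-D/def2-TZVP//B3LYP-D3(BJ)/def2-SVP raises the barrier, counted from the reactant at its lowest located minimum, by 6.1 kcal/mol.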